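Take the step as drawn, `C[C:6](/[CH:3]=[N:2]/c1ccncc1)=[N+:7]=[N-:9]>>C[c:6]1[cH:3][n:2](-c2ccncc2)[n:9][n:7]1`, and read off the groups on its reacting atoms. The step drawn here, read from left to right, is a ring closure of an alpha-diazoimine to a 1,2,3-triazole.

What do you see on the left? C6 carries a methyl group and the diazo unit, with N7 as its central nitrogen, formally positive, and N9 as its terminal nitrogen, formally negative. C6 is also bonded to C3, which bears one hydrogen and is double-bonded to N2, the imine nitrogen. N2 carries a pyridine ring, joined through the carbon opposite that ring's own nitrogen. This molecule is an open chain with a pyridine ring at one end of it.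

And on the right? You have the triazole, a five-membered ring of C6, C3, N2, N9 and N7, and the drawing gives it no formal charges. Which bond is new? N2-N9, and it closes the ring. Which bond is gone? None: no link between two atoms is lost. Write the ring with localised double bonds, and N2-C3 and C6-N7 each drop to a single bond while C3-C6 rises to a double bond. N2 now has three neighbours: C3, N9 and the pyridine carbon.

All energies are electronic energies in the gas phase; one set of geometries, optimised at B3LYP-D3(BJ)/def2-SVP, serves both levels; each reaction energy is taken between the minima at the two ends of the path. The reaction energy of this step is -18.9 kcal/mol at B3LYP/def2-SVP, -19.8 kcal/mol at B3LYP-D3(BJ)/def2-SVP; that is a shift of -0.9 kcal/mol. Over 38 counted steps of this class, the median shift is -0.9 kcal/mol, with eight of ten between -1.2 kcal/mol and -0.9 kcal/mol; this step, one of those counted, lies at the upper end of that span. For a further step of this class, the class's rule gives that step's reaction energy at B3LYP-D3(BJ)/def2-SVP as the one at B3LYP/def2-SVP less 0.9 kcal/mol, allowing 0.3 kcal/mol (how far that span reaches from its median); what the margin covers is the shift's spread among the counted steps, not the error of either level. On this step -18.9 kcal/mol less 0.9 kcal/mol gives -19.8 kcal/mol, which is the value computed at B3LYP-D3(BJ)/def2-SVP to the tenth.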